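Which bonds have to be made and broken in `C1CC[S:6]C1.N#Cc1cccc([C:3](=[O:5])[O:1][OH:8])c1>>C1CC[S:6](=[O:8])C1.N#Cc1cccc([C:3]([OH:5])=[O:1])c1`? The step drawn here, read from left to right, is an oxidation of a sulfide or thiophene at sulfur by a peracid. You need two new bonds, S6-O8 and H8-O5, and you must give up two old ones, O8-H8 and O8-O1.

Where do these atoms sit? One partner, `C1CC[S:6]C1`, is a saturated five-membered ring of four carbons and one sulfur. That sulfur is S6, and as drawn it is bonded to its two ring carbons and to nothing else: it bears no oxygen, no hydrogen and no formal charge. The other partner, `N#Cc1cccc(C(=O)OO)c1`, is a benzene ring with two substituents, a cyano group and the peracid group, with one ring carbon between them.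

What does the peracid group hold? C3 stands on the ring, with a double bond to O5 and a single bond to O1. O1 is bonded to O8, and O8 carries H8. No bond of the cyano group or of the benzene ring changes, so everything on this side happens along that short chain.

Now follow O8. It gives up both of its bonds, O8-O1 and O8-H8, and its new partner is S6. And H8? It ends on O5, the oxygen that C3 holds by a double bond. C3 then changes its two bonds to oxygen: O1-C3 rises to a double bond, and C3-O5 drops to a single bond.

On the right you have `[O:8]=[S:6]1CCCC1`, a sulfoxide whose S6 now bears O8 by a double bond as drawn, and `N#Cc1cccc([C:3](=[O:1])[OH:5])c1`, a carboxylic acid whose C3 now bears a doubly bonded O1 and a hydroxyl group made of O5 and the former H8.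

Counted from the complex of the two partners: electronic energies, gas phase, geometries from B3LYP-D3(BJ)/def2-SVP throughout. At B3LYP-D3(BJ)/def2-SVP the saddle point lies 0.3 kcal/mol below the separated molecules and above the complex to which they first bind, 11.7 kcal/mol below them: the barriers here count from that complex. The depth of the complex is no sharp number here: in a double-zeta basis close partners borrow each other's basis functions, and that lowers both the complex and the transition state by a few kcal/mol against the separated molecules. 11.4 kcal/mol at B3LYP-D3(BJ)/def2-SVP, 8.0 kcal/mol at B3LYP-D3(BJ)/def2-TZVP: this step's barrier moves by -3.4 kcal/mol between the two. The 75 steps of its class computed alike show -3.3 kcal/mol in the median for that change, eight of ten between -4.7 kcal/mol and -2.0 kcal/mol: this step lies inside that span. Add the class's median to a barrier at B3LYP-D3(BJ)/def2-SVP: in eight of ten or more of these steps the sum lay within 1.4 kcal/mol of the barrier at B3LYP-D3(BJ)/def2-TZVP; on a next step of the class allow for as much. This step's own sum, 8.1 kcal/mol, misses its barrier at B3LYP-D3(BJ)/def2-TZVP by 0.1 kcal/mol: within the allowance; with nothing added the two barriers lie 3.4 kcal/mol apart; this step is one of the 75 steps counted.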